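A: How high is the barrier for this step?

B: We reach that at the end; start with the drawing. `[Pd:1]([C@H:6]([CH2:3]c1cccc(c1CNc1c(N)ncc(n1)-c1cn(nc1)C)Cl)C(=O)OC)(<-[P:4](C(C)(C)C)(C(C)(C)C)C(C)(C)C)[Br:2]>>[PdH:1]<-1(<-[CH:6](=[CH:3]1c1c(CNc2nc(cnc2N)-c2cnn(C)c2)c(ccc1)Cl)C(OC)=O)(<-[P:4](C(C)(C)C)(C(C)(C)C)C(C)(C)C)[Br:2]`

A: C6 carries a methyl ester and sits on Pd1. Its neighbour C3 carries a benzene ring, and on that ring a methylene arm lies between the chlorine and the attachment to C3. The arm runs through an amine nitrogen to an aminopyrazine bearing a methylpyrazole. Where do the figures come from?

B: The structures and energies rest on OrbMol v2, a neural network potential.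

A: What else sits on the metal?

B: In the starting complex Pd1 holds tri-tert-butylphosphine and bromide.

A: What kind of step is this?

B: The step is the loss of a beta hydrogen from a palladium alkyl to the metal.

A: Which atoms take part?

B: As drawn, Pd1-H3 forms, and C3-H3 breaks; C3 joins Pd1 as part of the bound alkene.

A: Where does the calculation begin?

B: This is one step of the cycle, from a complex treated as formed.

A: What does the drawing leave open at the start?

B: The drawing omits it, but at the start H3 and C3 are already held by Pd1, an agostic contact.

A: How are the ligands arranged around the metal?

B: At the start C6 stands across Pd1 from P4, at the end the former H3 from Br2; forms with the ligands rearranged were not computed.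

A: How does the alkene end up?

B: The bound alkene ends with its two groups on opposite sides of the double bond.

A: Follow the moving hydrogen for me.

B: C3-H3 runs from 1.20 Å before the step to 1.63 Å in the transition structure. Pd1-H3 is 1.55 Å at the saddle point and 1.51 Å after the step.

A: And the carbons on the metal?

B: Before the step Pd1-C3 is 2.30 Å, at the saddle point 2.25 Å. Before the step Pd1-C6 is 2.04 Å, at the transition state 2.15 Å, after the step 2.33 Å. C6-C3 reads 1.41 Å in the transition state, against 1.48 Å before the step and 1.36 Å after the step.

A: What about the other ligands?

B: Pd1-P4 moves from 2.39 Å before the step to 2.34 Å in the transition structure and to 2.29 Å after the step. Pd1-Br2 runs from 2.45 Å through 2.51 Å at the saddle point to 2.56 Å.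

A: What level stands behind the energies?

B: OrbMol v2 aims to copy ωB97M-V/def2-TZVPD; a small network taught at that level on similar steps corrected the electronic energies.

A: One angle before we reach them?

B: The angle C6-Pd1-Br2 passes from 91° through 90° at the transition state to 85°.

A: Now the height.

B: The scale is gas-phase electronic energy, from the first minimum. This step has a 2.4 kcal/mol barrier. The barrier comes from one initial conformer.

A: Where does it finish?

B: The step ends 2.7 kcal/mol below its start.

A: How far can we trust that?

B: In one direction, forward or back, the barrier lies near the method's error.

A: Is anything left out of the energies?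

B: Zero-point energy is left out of the electronic energies, and a hydrogen moves in this step.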